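`Clc1ccccc1C[C:6]#[CH:5].C[B:7](Cl)[Cl:8]`

Look at the two molecules before anything else. The alkyne carries a hydrogen on C5, its end carbon, and a methylene group on C6. That methylene group leads to a benzene ring, with a chlorine on the ring carbon beside the one that bears the methylene group. The other partner has its boron, B7, bonded to a methyl group and two chlorines, and one of those chlorines is Cl8. So what happens between them? You can write the step like this: `Clc1ccccc1C[C:6]#[CH:5].C[B:7](Cl)[Cl:8]>>C[B:7](Cl)/[C:6](Cc1ccccc1Cl)=[CH:5]\[Cl:8]`. As drawn, from left to right, this step is a haloboration of an alkyne, boron and the halogen adding to one side over four centres.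

Now compare the two sides atom by atom. On the right, C6 carries the boron and C5 carries Cl8: C6-B7 forms, C5-Cl8 forms and B7-Cl8 breaks. That makes two new bonds and one lost. The triple bond between C5 and C6 on the left stands as a double bond on the right, and the boron keeps its methyl group and its other chlorine. The saddle point and the minima on both sides of it were optimised at B3LYP-D3(BJ)/def2-SVP, and each other level you meet here is a single point on those geometries. How high is the barrier to this step? How far does that number differ from one level to another? And what does the reaction energy come to at each level?

Here the level is B3LYP-D3(BJ)/def2-SVP in the gas phase, energies are told in electronic energy and a barrier is measured from the separated molecules, save where something else is named.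

Take the shifts one at a time. What does the dispersion term do? At B3LYP-D3(BJ)/def2-SVP, in electronic energy, the D3(BJ) dispersion term lowers the barrier, counted from the separated molecules, by 9.7 kcal/mol. Now change the basis set alone: from B3LYP-D3(BJ)/def2-SVP to B3LYP-D3(BJ)/def2-TZVP//B3LYP-D3(BJ)/def2-SVP the barrier, counted from the separated molecules, rises by 4.1 kcal/mol; both barriers are in electronic energy in the gas phase. Keep that basis set and take another functional: from B3LYP-D3(BJ)/def2-SVP to ωB97M-V/def2-TZVP//B3LYP-D3(BJ)/def2-SVP the barrier, counted from the separated molecules, rises by 4.6 kcal/mol; both barriers are in electronic energy in the gas phase. Now try a third functional with a third basis set: from B3LYP-D3(BJ)/def2-SVP to ωB97X-D/6-311+G(d,p)//B3LYP-D3(BJ)/def2-SVP the barrier, counted from the separated molecules, rises by 5.0 kcal/mol; both barriers are in electronic energy in the gas phase. Keep this third functional and return to the basis set of the geometry: from B3LYP-D3(BJ)/def2-SVP to ωB97X-D/def2-SVP//B3LYP-D3(BJ)/def2-SVP the barrier, counted from the separated molecules, rises by 3.0 kcal/mol; both barriers are in electronic energy in the gas phase.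

And the barriers themselves? With the saddle point and the minima on both sides kept as optimised at B3LYP-D3(BJ)/def2-SVP, the barrier in electronic energy above the separated molecules in the gas phase comes to 13.2 kcal/mol at B3LYP-D3(BJ)/def2-SVP, 22.9 kcal/mol at B3LYP/def2-SVP, 17.3 kcal/mol at B3LYP-D3(BJ)/def2-TZVP, 17.8 kcal/mol at ωB97M-V/def2-TZVP, 18.2 kcal/mol at ωB97X-D/6-311+G(d,p) and 16.2 kcal/mol at ωB97X-D/def2-SVP.

Now turn to the two ends of the step. Where does the product stand against the reactants? The calculation finds a reaction energy of -18.7 kcal/mol at B3LYP-D3(BJ)/def2-SVP in the gas phase, in electronic energy, between the separate, relaxed molecules of the two sides. Beside it stands a reaction energy of -9.8 kcal/mol at B3LYP/def2-SVP//B3LYP-D3(BJ)/def2-SVP in the gas phase, in electronic energy, between the separate, relaxed molecules of the two sides. Then you have a reaction energy of -15.2 kcal/mol at B3LYP-D3(BJ)/def2-TZVP//B3LYP-D3(BJ)/def2-SVP in the gas phase, in electronic energy, between the separate, relaxed molecules of the two sides. Next comes a reaction energy of -14.5 kcal/mol at ωB97M-V/def2-TZVP//B3LYP-D3(BJ)/def2-SVP in the gas phase, in electronic energy, between the separate, relaxed molecules of the two sides. You also get a reaction energy of -15.7 kcal/mol at ωB97X-D/6-311+G(d,p)//B3LYP-D3(BJ)/def2-SVP in the gas phase, in electronic energy, between the separate, relaxed molecules of the two sides. Last comes a reaction energy of -18.0 kcal/mol at ωB97X-D/def2-SVP//B3LYP-D3(BJ)/def2-SVP in the gas phase, in electronic energy, between the separate, relaxed molecules of the two sides.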